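As drawn, the reactant `[H]/N=[C:7](/[C:8](N)=[C:1](N)N)[CH2:3]C` has three reacting carbons in a row, and each carries nitrogen. C7 is the carbon of an imine with a hydrogen on its nitrogen. C8, next to it, bears one amino group. C1, at the other end, bears two amino groups and is joined to C8 by a double bond. The fourth reacting atom, C3, is the methylene carbon of an ethyl group that sits on C7. In the product `C[CH2:3][C:1](N)(N)[C:8](N)=[C:7]=N` the same ethyl group sits on C1, which is now a saturated carbon that keeps both amino groups. C3-C7 breaks and C3-C1 forms. In the drawings C8-C1 drops to a single bond and C8-C7 rises to a double bond. C3, C7, C8 and C1 make up a ring of four atoms at the transition state.

From the structures alone, a forecaster expected a costly shift of the ethyl group across the three-carbon unit. The forecaster pictured a single bridged transition state in which C3 would be bound weakly to both ends. The path should therefore run as one continuous event. The forecaster reasoned that the two amino groups on C1 and the imine nitrogen on C7 would take something off the barrier. The forecaster judged the product to be poorer in conjugation than the reactant, so that the transition state should lie late. The forecaster argued that the ethyl carbon has to travel some distance, and that C1 would engage only once C3 had become partly detached. The old bond was thus expected to stretch before the new one formed.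

Two conventions are needed for what follows. For the energies, unless something else is named, an energy here is an electronic energy at B3LYP-D3(BJ)/def2-SVP in the gas phase, and a barrier is counted from the minimum at the reactant end of the path. For the bonding, the charges are IAO charges and the bond orders are of Wiberg's kind, in the IAO basis.

The path is followed from the reactant end, with attention on the two distances from C3 to its two partners. On the reactant side of the summit, 24% into the stretch of the path in which the bonds change, the electronic energy at B3LYP-D3(BJ)/def2-SVP in the gas phase stands at 70.5 kcal/mol above the minimum at the reactant end of the path; C3-C1 is 2.43 Å long (bond order 0.08), C3-C7 is 1.98 Å long (0.70).

What to look at next is the summit itself, and its height. The calculation finds a barrier in electronic energy above the minimum at the reactant end of the path at B3LYP-D3(BJ)/def2-SVP in the gas phase that comes to 81.8 kcal/mol. A single-point energy on the same geometry yields a barrier in electronic energy above the minimum at the reactant end of the path at ωB97M-V/def2-TZVP//B3LYP-D3(BJ)/def2-SVP in the gas phase that comes to 85.5 kcal/mol. On the height, then, the blind forecast of 48.0 kcal/mol for the barrier in electronic energy above the minimum at the reactant end of the path at B3LYP-D3(BJ)/def2-SVP in the gas phase was 33.8 kcal/mol too low.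

Where does the summit lie among the bond changes? The transition state lies at 47% of the stretch of the path in which the bonds change. Regarding its position, the blind forecast that the transition state would be late does not hold: judged by how far the bond changes have come, the transition state is central.

Beyond the summit the same two distances from C3 are the ones to watch, now on the product side. There, 74% into the stretch of the path in which the bonds change, the electronic energy at B3LYP-D3(BJ)/def2-SVP in the gas phase stands at 70.3 kcal/mol above the minimum at the reactant end of the path; C3-C1 is 2.03 Å long (bond order 0.69), C3-C7 is 2.43 Å long (0.07).

Two questions about the course of the path remain. Does it run through a single event or through several? The blind forecast that the path would run in one stage holds: the path runs in one stage. The other question concerns the sequence of the two bonds at C3. C3-C7 reaches half of its change at 38% of the stretch of the path in which the bonds change, and C3-C1 reaches half of its change at 57% of that stretch. As to that sequence, the blind forecast that C3-C7 would change before C3-C1 along the path has the numbers leaning in its favour: they put C3-C7 ahead, though not by enough on every measure for a firm call.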